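In `[CH2:1]=[CH:3][CH2:8][S@:5](=[O:2])COC(C)=O` the sulfur S5 carries three groups as drawn: the oxygen O2 on a double bond, an allyl chain attached through its methylene carbon C8, and a second methylene carbon whose oxygen belongs to an acetate ester. The allyl chain runs from C8 to C3, which bears one hydrogen, and ends at C1, which bears two hydrogens and shares the alkene double bond with C3. No atom is drawn with a formal charge, and S5 is drawn with a defined configuration. The step as drawn is `CC(=O)OC[S@:5]([CH2:8][CH:3]=[CH2:1])=[O:2]>>CC(=O)OC[S:5][O:2][CH2:1][CH:3]=[CH2:8]`.

The step drawn here, read from left to right, is a [2,3]-sigmatropic rearrangement of an allylic sulfoxide or selenoxide (the Mislow-Evans type).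

Across the arrow, C1-O2 forms, a new bond between the oxygen and the alkene end of the allyl chain. C8-S5 breaks, and with it the chain is cut from sulfur at its other end. C3-C8 rises to a double bond, while C1-C3 drops to a single bond. S5-O2 also drops to a single bond. At the saddle point, the reacting atoms S5, O2, C1, C3 and C8 form a ring of five atoms. The acetate ester and the methylene carbon that joins it to sulfur stand unchanged on both sides of the arrow, and no bond of theirs is among those that change. New in the product is the sulfenate ester link, which runs from S5 through O2 to C1, and the alkene now ends at C8. The configuration mark on S5 is gone from the product as drawn.

Both barriers count from the reactant at its lowest located minimum, at B3LYP-D3(BJ)/def2-SVP in the gas phase, with geometries and harmonic frequencies of that level; in this class one molecule passes through the saddle point. Added here is the change in zero-point energy, the energy that a molecule's vibrations keep even at absolute zero. A correction of -0.6 kcal/mol leads from 13.5 kcal/mol in electronic energy to 12.9 kcal/mol with zero-point energy. Four in five of 114 counted reactions of the class show a correction from -1.0 kcal/mol to -0.5 kcal/mol, median -0.7 kcal/mol. What to try on a further reaction of the class: take off 0.7 kcal/mol, allow a margin of 0.3 kcal/mol; at least four cases in five stayed inside that. Here: 12.8 kcal/mol with the median correction, 12.9 kcal/mol by the calculation: 0.1 kcal/mol apart, inside the margin.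

How often such an estimate holds was counted on some computed cases of the class; for further cases it may hold less often.

With the geometries unchanged, a better level, ωB97M-V/def2-TZVP, gives this step an electronic barrier of 26.1 kcal/mol.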